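Question: which bonds change in `CC[NH+:8](CC)[BH3-:6].C[N:1]=[CH2:5]>>CC[N:8](CC)[BH2:6].C[NH:1][CH3:5]`, and how high is the barrier of this step?

In the amine borane, N8 bears two ethyl groups and H8 and is bonded to B6, and B6 bears H6 and two further hydrogens. As drawn, N8 carries a positive formal charge and B6 a negative one. In the imine, N1 bears a methyl group and is doubly bonded to C5, a methylene end with two hydrogens.

As drawn, from left to right, this step is a transfer of two hydrogens from an amine borane to an imine.

The two hydrogens concerned are H6 and H8, and they stand on the bonded atoms B6 and N8. On the amine borane, H8-N8 and B6-H6 break. On the imine, H8-N1 and H6-C5 form, and C5-N1 drops to a single bond. In the new amine `C[NH:1][CH3:5]`, N1 now bears the former H8, and C5 is a methyl carbon bearing the former H6. In `[BH2:6][N:8](CC)CC`, N8 and B6 carry no formal charge, and B6 now bears two hydrogens.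

In this class two molecules meet at the saddle point; level, geometries and harmonic frequencies: B3LYP-D3(BJ)/def2-SVP; ideal gases, 298.15 K, 1 atm each; barriers count from the separated molecules.

From electronic to Gibbs free energy a barrier adds three changes: zero-point energy, thermal enthalpy, and entropy times minus the temperature.

A barrier of 16.2 kcal/mol in free energy stands beside this step's electronic barrier of 6.0 kcal/mol: the correction is +10.2 kcal/mol.

At the saddle point the two partners travel and tumble as one body; the free motion that is lost shows in the entropy term, +12.6 kcal/mol by itself.

Four in five corrections among 122 counted steps of this class fall between +9.2 kcal/mol and +11.7 kcal/mol; the median is +10.4 kcal/mol; the step told here lies inside that range.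

The rule to carry over: electronic barrier plus 10.4 kcal/mol gives the barrier in free energy, within 1.3 kcal/mol for at least four in five counted steps.

On this step the rule predicts 16.4 kcal/mol, the calculation finds 16.2 kcal/mol, 0.2 kcal/mol away, inside the margin. On the same geometries the more reliable ωB97M-V/def2-TZVP gives this step an electronic barrier of 14.5 kcal/mol.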